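How high is the barrier for this step at rhodium? The step is drawn here: `[RhH2+:6]<-1<-2(<-[OH]C)(<-[CH2:1]=[CH:3]1Cn1nc(cc1)-c1c(ccc(CC=C)c1)O)<-[P:5](C)(C)CCC[P:4]2(C)C>>[RhH+:6]<-1([C@H:3]([CH3:1])Cn2ccc(n2)-c2cc(ccc2O)CC=C)(<-[OH]C)<-[P:4](C)(C)CCC[P:5]1(C)C`

What happens here is a hydride shift from a cationic rhodium dihydride to the end carbon of a bound alkene. In the starting complex Rh6 holds bis(dimethylphosphino)propane and methanol. Alongside these, Rh6 carries H6, a second hydrogen, and the alkene through C1 and C3. The source of both energies and geometries is OrbMol v2, which is a neural network potential. One arrangement of the ligands was computed. The whole is a singly charged cation, taken without a counterion. At the start the alkene is already lined up with the bond from Rh6 to H6. From C3 a methylene leads to a pyrazole ring, which in turn bears a phenol ring carrying an allyl group. C1-H6 forms while Rh6-H6 and Rh6-C1 turn into an agostic contact. The drawing omits it, but at the end H6 and C1 are still held by Rh6, an agostic contact.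

The forecaster, given the drawing, the type of step and a note on the start and no number, saw H6 going to the terminal carbon and the metal keeping C3 as a secondary alkyl, the less favourable direction sterically, with the new metal-carbon bond beside the methylene of the pyrazole arm. It reasoned that the aligned alkene needed little reorganisation and that a cationic, high-oxidation-state metal activated the alkene as an electrophile. It judged that the neighbouring hydride kept the bonds to the metal labile, that the compact diphosphine added little crowding, and that the weakly donating methanol could shift readily as the geometry changed. From this it committed to an easy migration through a cyclic arrangement, with a fairly early to middling saddle in which the bond from the metal to H6 stretched only modestly while the hydrogen bent strongly towards C1. It then weighed the trade of a metal-hydride bond and the alkene pi bond for a strong carbon-hydrogen bond and a metal-alkyl bond against the unsaturated metal left behind. An agostic contact from the new methyl group, or a contact from the pendant arm, seemed likely to recover part of that cost, and with the secondary alkyl offsetting some of the gain it settled on a modestly exothermic step.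

OrbMol v2 was fitted to ωB97M-V/def2-TZVPD, and a small network trained at this level on similar steps corrected the electronic energies. The electronic energies include no zero-point energy, while a hydrogen moves in this step. Numbers mean gas-phase electronic energy, measured from the first minimum. The computation returns a climb of 3.5 kcal/mol to the saddle point. One initial conformer underlies the barrier. The forecast of 8.0 kcal/mol for the barrier proved 4.5 kcal/mol too high. The step ends 2.4 kcal/mol below its start. The guess of -6.0 kcal/mol for the end minus the start lay 3.6 kcal/mol too low.

Rh6-H6 passes from 1.58 Å in the reactant form to 1.62 Å at the transition state and to 1.84 Å in the product form. On Rh6-H6 at the saddle the forecaster said 1.67 Å, which is 0.05 Å too long. The saddle-point length of C1-H6 is left out, as the method fixes it less well. In the product form C1-H6 reads 1.18 Å. Rh6-C1 stands at 2.23 Å at the transition state, against 2.25 Å in the reactant form and 2.32 Å in the product form. C3-C1 goes from 1.38 Å through 1.42 Å in the transition structure to 1.50 Å. The other bonds at Rh6 move along with these. At the saddle point Rh6-C3 is 2.17 Å, in the product form 2.07 Å. At the transition state Rh6-P4 measures 2.32 Å; it is 2.37 Å in the reactant form and 2.23 Å in the product form. Rh6-P5 is 2.26 Å in the reactant form, 2.29 Å at the saddle point and 2.34 Å in the product form.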